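On the alkene `C/[CH:7]=[CH:9]\C(=O)CC`, C9 carries the propanoyl group and C7 a methyl group, and these two carbons share the double bond. In `[CH2:8]=[S+:5][O-:6]`, the methylene carbon C8 is double-bonded to S5, which also bears O6; the drawing puts a formal positive charge on S5 and a formal negative charge on O6. The step is drawn as `[CH2:8]=[S+:5][O-:6].CCC(=O)/[CH:9]=[CH:7]\C>>CCC(=O)[C@H:9]1[CH2:8][S:5][O:6][C@H:7]1C`. C8-C9 and O6-C7 are the two bonds that form, and the product `CCC(=O)[C@H:9]1[CH2:8][S:5][O:6][C@H:7]1C` holds a ring of five atoms: C7, C9, C8, S5 and O6. As drawn, from left to right, this step is a 1,3-dipolar cycloaddition of a sulfine (a thiocarbonyl oxide) to an alkene.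

From the structures one would expect the acyl group to lower the alkene orbitals and polarise the double bond, which would make the alkene an acceptable partner. The forecaster pictured the sulfine as a small reactive dipole with a low-lying pi system. The forecaster judged the electronic match to be only moderate because C8 should bond to the carbon next to the carbonyl. The forecaster expected the cis substitution and this match to raise the barrier somewhat. For the energy of the whole step, the forecaster reasoned that two new single bonds would replace the alkene pi bond and the carbon-sulfur pi interaction. It expected a clearly downhill step, with the weak sulfur-oxygen single bond and the lost conjugation with the carbonyl trimming the gain.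

In the calculation the reacting atoms of the saddle point form a ring of five atoms, in the exo arrangement, with the carbonyl of the propanoyl group s-cis to the reacting C7-C9 double bond. From here on, energies are given in electronic energy at ωB97M-V/def2-TZVP//B3LYP-D3(BJ)/def2-SVP in the gas phase, unless something else is named, and a barrier is counted from the separated molecules. The step has to clear a barrier of 16.2 kcal/mol in electronic energy above the separated molecules at ωB97M-V/def2-TZVP//B3LYP-D3(BJ)/def2-SVP in the gas phase. The blind forecast of 15.0 kcal/mol for the barrier in electronic energy above the separated molecules at ωB97M-V/def2-TZVP//B3LYP-D3(BJ)/def2-SVP in the gas phase lies 1.2 kcal/mol under the calculated value and counts as a hit.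

Zero-point energy comes in next, with a barrier of 17.8 kcal/mol in electronic energy with zero-point energy above the separated molecules at ωB97M-V/def2-TZVP//B3LYP-D3(BJ)/def2-SVP in the gas phase. Enthalpy gives a barrier of 17.1 kcal/mol in enthalpy above the separated molecules at ωB97M-V/def2-TZVP//B3LYP-D3(BJ)/def2-SVP in the gas phase. The free energy of activation is the enthalpy of activation less the temperature times the entropy of activation, taken between the separated molecules and the saddle point. The calculation has a barrier of 30.3 kcal/mol in free energy (harmonic, 1 atm) above the separated molecules at ωB97M-V/def2-TZVP//B3LYP-D3(BJ)/def2-SVP in the gas phase. A separate treatment of the low modes leads to a barrier of 30.7 kcal/mol in free energy (low modes after Grimme, 1 atm) above the separated molecules at ωB97M-V/def2-TZVP//B3LYP-D3(BJ)/def2-SVP in the gas phase. With the other standard state, the harmonic treatment gives a barrier of 28.4 kcal/mol in free energy (harmonic, 1 M) above the separated molecules at ωB97M-V/def2-TZVP//B3LYP-D3(BJ)/def2-SVP in the gas phase. The same change of standard state in the low-mode treatment leaves a barrier of 28.8 kcal/mol in free energy (low modes after Grimme, 1 M) above the separated molecules at ωB97M-V/def2-TZVP//B3LYP-D3(BJ)/def2-SVP in the gas phase.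

The path ends with a reaction energy of -29.6 kcal/mol in electronic energy between the minima at the two ends of the path at ωB97M-V/def2-TZVP//B3LYP-D3(BJ)/def2-SVP in the gas phase. The calculation also yields a reaction energy of -33.6 kcal/mol in electronic energy between the minima at the two ends of the path at B3LYP-D3(BJ)/def2-SVP in the gas phase. The relaxed molecules show a reaction energy of -36.9 kcal/mol in electronic energy between the separate, relaxed molecules of the two sides at ωB97M-V/def2-TZVP//B3LYP-D3(BJ)/def2-SVP in the gas phase. The blind forecast of -27.0 kcal/mol for the reaction energy in electronic energy between the separate, relaxed molecules of the two sides at ωB97M-V/def2-TZVP//B3LYP-D3(BJ)/def2-SVP in the gas phase lies 9.9 kcal/mol over the calculated value.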